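What changes between the two sides of this step, and what margin do I keep for a further step of its class?

Read the reactant from its drawing, `C[Si](C)(C)O[C:1](C)(C)[C:2](=O)[N:3]=[N+:7]=[N-:9]`. C1 carries two methyl groups and an oxygen, and that oxygen is bonded to a silicon with three methyl groups of its own. The remaining partner of C1 is C2, a carbonyl carbon, and C2 also bears the azide chain, in which N3 is joined to N7 and N7 to N9. N7 has the formal positive charge and N9 the formal negative charge. The right-hand side holds two molecules, `C[Si](C)(C)O[C:1](C)(C)[N:3]=[C:2]=O` and `[N:7]#[N:9]`. The step drawn here, read from left to right, is a Curtius rearrangement.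

The product with the silicon is an isocyanate: N3 stands between C1 and C2, and C2 is doubly bonded to both N3 and its oxygen. The other product is dinitrogen, made of N7 and N9 alone, with no formal charge on either atom. Two bonds of the drawing are gone, C1-C2 and N3-N7, and one is new, C1-N3. C2-N3 rises to a double bond. N7-N9, drawn double in the azide, is a triple bond in dinitrogen.

Both levels are run on one set of geometries, from B3LYP-D3(BJ)/def2-SVP; reaction energies are differences between the separate, relaxed molecules of the two sides; the comparison is of electronic energies in the gas phase. The reaction energy of this step is -48.6 kcal/mol at B3LYP-D3(BJ)/def2-SVP, -54.4 kcal/mol at B3LYP-D3(BJ)/def2-TZVP, a shift of -5.8 kcal/mol. Over 224 counted steps of this class, shifts run from -5.4 kcal/mol to -4.5 kcal/mol in eight cases of ten, with a median of -4.8 kcal/mol; this step is among those counted and lies under that span. For a further step in this class, the estimate of the reaction energy at B3LYP-D3(BJ)/def2-TZVP is the value at B3LYP-D3(BJ)/def2-SVP less 4.8 kcal/mol; the margin is 0.6 kcal/mol (how far the span above reaches from its median); such a margin covers the move from one level to the other and says nothing of the error left at the second. Applied to this step, the rule turns -48.6 kcal/mol into -53.4 kcal/mol (less 4.8 kcal/mol), against -54.4 kcal/mol at B3LYP-D3(BJ)/def2-TZVP, 1.0 kcal/mol away, outside the margin.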